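`CO[C:3]1=[N:8][C@H:2](OC(C)=O)[CH2:9]1`

Let us put the structure on the board and read it slowly. We have a ring of four atoms: C3, N8, C2 and C9. C3 carries a methoxy group and is drawn with a double bond to N8. C2 carries an acetoxy group, bound through its oxygen, along with one hydrogen, and it is a stereocentre as drawn. C9 is a methylene group bonded to both C2 and C3. So the three ring carbons differ: the oxygen of the methoxy group sits on C3, the oxygen of the acetoxy group sits on C2, and C9 bears hydrogens alone. N8 has no substituent of its own; its neighbours are C3 and C2. The reaction as drawn is `CO[C:3]1=[N:8][C@H:2](OC(C)=O)[CH2:9]1>>CO[C:3](/[N:8]=[CH:2]\OC(C)=O)=[CH2:9]`. The step drawn here, read from left to right, is a four-electron ring opening of a 1-azetine.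

Now we read across the arrow. One bond breaks, C9-C2, and the ring is gone. C9-C3 rises to a double bond, and N8-C2 rises to a double bond. C3-N8 drops to a single bond. The methoxy group stays on C3 and the acetoxy group stays on C2, and the open chain runs from C9 through C3 and N8 to C2. C2 keeps its one hydrogen, and C9 keeps its two.

Before we walk along the path, we fix our terms: what follows is electronic energy at B3LYP-D3(BJ)/def2-SVP in the gas phase wherever nothing else is named, with each barrier counted from the minimum at the reactant end of the path. Likewise, by bond order is meant the Wiberg bond order in the IAO basis, by charge the IAO charge.

We keep our eye on C9 and C2, the two atoms of the bond that breaks. In the calculation, at 2% of the stretch of the path in which the bonds change the electronic energy at B3LYP-D3(BJ)/def2-SVP in the gas phase is 14.2 kcal/mol above the minimum at the reactant end of the path, with C9-C2 at 1.71 Å (bond order 0.91).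

Where does the transition state lie? The transition state lies at 59% of the stretch of the path in which the bonds change, and judged by how far the bond changes have come, the transition state is central.

How high does it stand? The climb comes out as a 40.4 kcal/mol barrier in electronic energy above the minimum at the reactant end of the path at B3LYP-D3(BJ)/def2-SVP in the gas phase. Right beside it we set a 45.3 kcal/mol barrier in electronic energy above the minimum at the reactant end of the path at ωB97M-V/def2-TZVP//B3LYP-D3(BJ)/def2-SVP in the gas phase.

Where does C9-C2 reach the middle of its change? C9-C2 is half changed at 56% of the stretch of the path in which the bonds change.

In how many stages does the path run? The path runs in one stage.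

We return to C9 and C2. On the calculated path, at 98% of the stretch of the path in which the bonds change the electronic energy at B3LYP-D3(BJ)/def2-SVP in the gas phase is 28.3 kcal/mol above the minimum at the reactant end of the path, with C9-C2 at 2.48 Å (bond order 0.15). The point at 98% of that stretch is not the path's end: its energy stands 26.8 kcal/mol above the minimum at the product end of the path. The step as a whole carries a reaction energy of 1.5 kcal/mol in electronic energy between the minima at the two ends of the path at B3LYP-D3(BJ)/def2-SVP in the gas phase. On the same geometries the more reliable ωB97M-V/def2-TZVP gives this step a reaction energy of +9.0 kcal/mol.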